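Bonds first, in the step `[RhH:3]<-1(<-[C-:1]#[O+])(<-[C-]#[O+])(<-[CH2:5]=[CH:2]1CN[C@H](C)Cn1c(nc2c1cccc2)S)<-[P:4](C(C)C)(C(C)C)C(C)C>>[Rh:3](<-[P:4](C(C)C)(C(C)C)C(C)C)(<-[C-:1]#[O+])(<-[C-]#[O+])[C@H:2]([CH3:5])CN[C@H](C)Cn1c2ccccc2nc1S`. In the drawing C5-H3 forms while Rh3-H3 and Rh3-C5 break. The step is an insertion of an alkene into a rhodium-hydrogen bond that gives the branched alkyl. Reading the end of the drawing, C2 sits on the metal through a single bond, and C5 is now a terminal methyl group on C2. C2 also keeps its own hydrogen and the chain, which makes it a stereocentre at the end. A neural network potential named OrbMol v2 yielded the energies and geometries.

Now for what sits on the metal. Arrows mark ligand atoms that lend electrons to the metal, and arrows from neighbouring carbons stand together for one side-on hold. In the starting complex Rh3 holds triisopropylphosphine and two carbon monoxide ligands. Besides those, the metal holds H3 and the alkene made of C2 and C5, with C5 as the terminal carbon. The chain on C2 starts with a methylene group and reaches an amine nitrogen. From there it passes a stereocentre bearing a methyl group, then a second methylene group, and ends on a nitrogen of a benzimidazole. That ring system has a sulfanyl group on the carbon between its nitrogens and a benzene ring fused on the far side. The whole chain stays the same from start to end, and the action is all at the metal.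

The drawing leaves the shape open, and these are the questions I have for it. How does the alkene lie against H3 at the start? How far has H3 travelled at the transition state, and how firmly does the metal still hold each alkene carbon there? At the start the alkene lies across the line from Rh3 to H3, so its turn is part of the climb. At the start Rh3-H3 is 1.56 Å, at the transition state 1.62 Å. C5-H3 is 1.61 Å at the transition state and 1.09 Å at the end. The angle Rh3-H3-C5 is 88° at the saddle point. At the transition state Rh3-C5 is 2.25 Å, and Rh3-C2 stands at 2.15 Å in the transition state. At the saddle point C2-C5 is 1.42 Å; it is 1.39 Å at the start and 1.53 Å at the end. Then come the ligands that stay on the metal throughout. At the start Rh3-P4 is 2.41 Å, at the transition state 2.34 Å, and at the saddle point Rh3-C1 is 1.97 Å; it is 1.93 Å at the start and 1.89 Å at the end.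

Energies next, starting with how they were obtained. OrbMol v2 was fitted to ωB97M-V/def2-TZVPD, and a small network taught at that level on like steps corrected the electronic energies. Zero-point energy is left out of the electronic energies, and a hydrogen moves in this step. What does the step cost, and where does the end sit against the start? The measure is gas-phase electronic energy, from the starting form. The step takes a climb of 13.3 kcal/mol to the saddle point. The barrier belongs to a single starting conformer. The end lies 4.6 kcal/mol below the start. One arrangement of the ligands was computed. Just this one step of the cycle was calculated.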